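Four bonds change in `N[C@H:3]([C:6](=O)O)[CH2:8][O:4]O>>N[C@@H:3]([O:4]O)[CH2:8][C:6](=O)O`, and the drawings name them. In the reactant `N[C@@H:3]([CH2:8][O:4]O)[C:6](=O)O` the carboxyl carbon C6 sits on C3, the carbon that also carries the amino group, while the hydroperoxy oxygen O4 sits on the neighbouring methylene carbon C8. In the product `N[C@H:3]([CH2:8][C:6](=O)O)[O:4]O` the two groups have changed places. C8-C6 forms and C3-O4 forms; C3-C6 breaks and C8-O4 breaks. The reacting atoms C3, C6, C8 and O4 make up a ring of four atoms at the transition state. Which other reactions change the same bonds, and what do they tell about this one before anything is computed for it?

That depends on what counts as the same.

The class is defined by the bonds that form and break (C8-C6 and C3-O4 form, and C3-C6 and C8-O4 break), by one reactant molecule and by the RGD1 data set, computed anew at B3LYP-D3(BJ)/def2-SVP; nothing else is shared by rule. The numbers of the class are counted over the 57 reactions of this class from the RGD1 data set that we have computed anew, each with a path of our own that joins its two ends.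

A sceptic asks next how good such a collection is as a predictor, and an answer in energy needs a convention. For the energies, what follows is electronic energy at ωB97M-V/def2-TZVP on geometries from B3LYP-D3(BJ)/def2-SVP in the gas phase wherever nothing else is named, with each barrier counted from the minimum at the reactant end of the path. How close does the median of the others come when it is tried on a member whose barrier is already in hand? Tested in that way, the card shows a mean absolute error of 4.1 kcal/mol for the card's own estimate of the barrier in electronic energy (the median of the other members), each member left out in turn.

With that error in mind, where does the anchor itself lie? The collection has a median barrier of the class of 86.7 kcal/mol in electronic energy above the minimum at the reactant end of the path. This number is a median; it is not this reaction's barrier.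

What does the card then say for the amino acid hydroperoxide drawn above? For this reaction, the class card's estimate of 86.7 kcal/mol for the barrier in electronic energy above the minimum at the reactant end of the path at ωB97M-V/def2-TZVP//B3LYP-D3(BJ)/def2-SVP in the gas phase, made without this reaction, came out 1.9 kcal/mol too high. The estimate is a statement from the neighbours and is itself a calculation of nothing. For the saddle point of this reaction itself, the calculation finds a barrier of 84.8 kcal/mol in electronic energy above the minimum at the reactant end of the path at ωB97M-V/def2-TZVP//B3LYP-D3(BJ)/def2-SVP in the gas phase. What lies at the other end of the path? There the result is a reaction energy of -6.4 kcal/mol in electronic energy between the minima at the two ends of the path at ωB97M-V/def2-TZVP//B3LYP-D3(BJ)/def2-SVP in the gas phase.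

An energy alone says nothing about the shape of the four-atom ring. How wide is the spread of the lengths in the collection? For the bond to the carboxyl carbon that is given up, the transition states span a 10th-percentile C3-C6 length of 2.06 Å at the transition states of the class and a 90th-percentile C3-C6 length of 2.37 Å. For the new bond to oxygen there is a median C3-O4 length of 2.38 Å.

How do the card's lengths stand against this reaction's own saddle point? The optimised saddle point has 1.96 Å for C8-C6 and 2.45 Å for C3-O4 and 2.18 Å for C3-C6 and 2.06 Å for C8-O4 at the transition state. For the new carbon-carbon bond, the class card's estimate of 2.16 Å for C8-C6 at the transition state, made without this reaction, came out 0.20 Å too long. For the new bond to oxygen, the class card's estimate of 2.38 Å for C3-O4 at the transition state, made without this reaction, came out 0.07 Å too short. Of the two bonds that are given up, the class card's estimate of 2.23 Å for C3-C6 at the transition state, made without this reaction, came out 0.05 Å too long, and the class card's estimate of 2.18 Å for C8-O4 at the transition state, made without this reaction, came out 0.12 Å too long.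

Lengths of unlike bonds cannot be set side by side directly, and a measure of progress is needed; the bond orders are of Wiberg's kind, in the IAO basis, at B3LYP-D3(BJ)/def2-SVP. Which of the two new bonds has come further? By that measure, at the transition state, C8-C6 is further along than C3-O4. How do the two departing bonds stand to one another? Here at the transition state, C3-C6 and C8-O4 are about equally far along. Does the departure of oxygen from C8 stand beyond the arrival of carbon there? On that carbon, at the transition state, C8-O4 is further along than C8-C6. Where on the path does this leave the transition state? Overall, the saddle point is central.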